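`Fc1c(F)c(F)c([C:6]#[N+:4][S-:8])c(F)c1F.C[C:7]#[C:9]Br`

Study notes on one pair, one group changed. Start with the drawn structures. The sulfur-bearing partner `Fc1c(F)c(F)c([C:6]#[N+:4][S-:8])c(F)c1F` has C6 bonded to N4, N4 bonded to S8, and a pentafluorophenyl ring directly on C6. It is the same molecule in both members. The other partner is an alkyne with a methyl group on C7 in both members. The one change stands on C9: a bromine atom in `CC#CBr`, a trifluoromethyl group in `CC#CC(F)(F)F`. The bromo member as a whole reads `Fc1c(F)c(F)c([C:6]#[N+:4][S-:8])c(F)c1F.C[C:7]#[C:9]Br>>C[c:7]1[s:8][n:4][c:6](-c2c(F)c(F)c(F)c(F)c2F)[c:9]1Br`, and the trifluoromethyl member ends in `C[c:7]1[s:8][n:4][c:6](-c2c(F)c(F)c(F)c(F)c2F)[c:9]1C(F)(F)F`. Two bonds form: C6-C9 and S8-C7. Each product is a five-membered ring with sulfur and nitrogen side by side. The change therefore sits directly on an atom that gets a new bond, and C7 is its neighbour in the triple bond.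

From the structures the forecaster expected the trifluoromethyl group to pull down the empty orbital of the alkyne. It reasoned that the same group would polarize the triple bond toward attack of S8 at C7. The bromine was expected to be a weaker acceptor, leaving its alkyne closer to an unactivated partner. The forecaster thought that the size of the trifluoromethyl group near the ring on C6 would erode part of that advantage and would not overturn it. The forecaster concluded that the trifluoromethyl member would have the lower barrier, by a margin it put in numbers.

Unless something else is named, an energy here is an electronic energy at ωB97M-V/def2-TZVP on geometries from B3LYP-D3(BJ)/def2-SVP in the gas phase, and a barrier is counted from the separated molecules. The blind forecast that the trifluoromethyl member would have the lower barrier holds: the barrier in electronic energy above the separated molecules at ωB97M-V/def2-TZVP//B3LYP-D3(BJ)/def2-SVP in the gas phase for the trifluoromethyl member, 7.0 kcal/mol, is lower than that for the bromo member, 10.7 kcal/mol. On the size of the gap, the blind forecast of 2.0 kcal/mol for the gap by which the trifluoromethyl member would lie below the other, both barriers taken in electronic energy above the separated molecules at ωB97M-V/def2-TZVP//B3LYP-D3(BJ)/def2-SVP in the gas phase, came out 1.7 kcal/mol too small, which counts as a hit. In the calculation, the barrier in electronic energy above the separated molecules at ωB97M-V/def2-TZVP//B3LYP-D3(BJ)/def2-SVP in the gas phase of the trifluoromethyl member lies 3.7 kcal/mol below that of the bromo member. The method used for the geometries has its own pair of barriers: the barrier in electronic energy above the separated molecules at B3LYP-D3(BJ)/def2-SVP in the gas phase for the trifluoromethyl member, 3.6 kcal/mol, is lower than that for the bromo member, 7.6 kcal/mol.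

Now the transition states, one bond at a time. Bond orders are Wiberg bond orders in the IAO basis and charges are IAO charges, at B3LYP-D3(BJ)/def2-SVP. The group stands on C9. The bond to ask about next is C6-C9, and beside it S8-C7. How far has each come in the two members? S8-C7 and C6-C9 are about equally far along at the transition state of the bromo member, and S8-C7 and C6-C9 are about equally far along at the transition state of the trifluoromethyl member. Along the path, the transition state is early in both members. Across the pair, the two members are about the same in the share of its change in bond order that C6-C9 has made, the share of its change in bond order that S8-C7 has made, the charge on C6 and the charge on S8, all at the transition state. Where the path ends, the reaction energy in electronic energy between the separate, relaxed molecules of the two sides at ωB97M-V/def2-TZVP//B3LYP-D3(BJ)/def2-SVP in the gas phase for the bromo member, -93.4 kcal/mol, is lower than that for the trifluoromethyl member, -91.0 kcal/mol.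

The charges on the two alkyne carbons are left to look at. At C9, the atom with the change on it, the charge on C9 at the transition state of the bromo member, -0.25 e, is more negative than that at the transition state of the trifluoromethyl member, -0.19 e. At C7, the carbon with the methyl group, the charge on C7 at the transition state of the bromo member, -0.01 e, is more negative than that at the transition state of the trifluoromethyl member, 0.05 e.

Does the charge on C7 at the transition state go along with the barrier in this pair?

In this pair the lower barrier in electronic energy above the separated molecules at ωB97M-V/def2-TZVP//B3LYP-D3(BJ)/def2-SVP in the gas phase goes with the more positive charge on C7 at the transition state.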